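Fluorine and a dioxolane ring both stand on the same carbon in `O=[C:7]1[CH:6]=[CH:2][C@:4]1(F)C1OCCO1>>O=[C:7]=[CH:6]/[CH:2]=[C:4](/F)C1OCCO1`. That carbon, C4, is the saturated member of a four-membered ring ketone and carries no hydrogen. The dioxolane is attached through its acetal carbon, the carbon between its two oxygens. On one side of C4 lies the carbonyl carbon C7; on the other lies C2, which forms the ring's alkene with C6, and each of these two alkene carbons carries one hydrogen. C6 is bonded to C7, so the ring runs C7, C6, C2, C4. The product keeps every atom of the reactant, so the two structures are isomers, and neither bears a formal charge. Its four labelled carbons form an open chain.

Reading the two drawings against each other gives the bond changes. C7-C4 breaks, and the four-membered ring is lost with it. C7-C6 rises to a double bond, so C7 ends as the central carbon of a ketene, double-bonded both to its oxygen and to C6. C2-C4 rises to a double bond, and C6-C2 drops to a single bond, so the alkene of the product stands at the other end of the chain, on the carbon that bears the fluorine and the dioxolane. The drawing fixes the geometry of this alkene: across C2-C4 the fluorine stands trans to C6 and the dioxolane cis to C6. C4 is a stereocentre in the reactant and a trigonal alkene carbon in the product. The carbon-fluorine bond and the dioxolane ring appear unchanged on both sides. The reactant is a cyclobutenone and the product a vinylketene, and the question left is how high the saddle point between them stands.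

Each number in a solvent rests on single points at the gas-phase geometries, in electronic energy at B3LYP-D3(BJ)/def2-SVP, and is set against the gas phase; the barrier is counted from the minimum at the reactant end of the path; up to 0.5 kcal/mol counts as about the same. For this ring opening, the calculation finds a barrier of 22.9 kcal/mol in the gas phase. In acetonitrile the conductor-like model raises the barrier by 1.5 kcal/mol and SMD raises it by 1.8 kcal/mol. In toluene the conductor-like model raises the barrier by 0.9 kcal/mol and SMD raises it by 1.3 kcal/mol. Of the two solvents in the conductor-like model, acetonitrile gives the higher barrier, by 0.6 kcal/mol. The charges are IAO charges. The labelled atoms are the carbonyl carbon C7, the alkene carbons C6 and C2 and the fluorine-bearing carbon C4: C7-C4 breaks, C7-C6 and C2-C4 rise to double bonds, and C6-C2 drops to a single bond. At the transition state the labelled atoms bear about as much charge, signs aside, as at the reactant end of the path. In every 100 steps computed alike whose labelled atoms bear about as much charge, signs aside, at the transition state, acetonitrile in the conductor-like model lowers the barrier in 51, raises it in 16 and leaves it about the same in 33: this step belongs to the 16 with the higher barrier; in SMD acetonitrile raises this step's barrier.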